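Trust nothing that is not drawn. At the reactant end of the path there are two separate molecules, and the reaction as drawn joins them: `C[CH:2]=[N+:1]=[N-:5].C/[N:8]=[CH:9]/CC(F)F>>C[C@H:2]1[N:1]=[N:5][N:8](C)[C@@H:9]1CC(F)F`. The step drawn here, read from left to right, is a 1,3-dipolar cycloaddition of a diazo compound to an imine.

In the diazo compound, C2 bears a methyl group and a hydrogen and is double-bonded to N1. N1 carries the formal positive charge and is double-bonded to N5, the terminal nitrogen, which carries the formal negative charge. In the imine, N8 bears a methyl group and is double-bonded to C9. C9 bears a hydrogen and a difluoroethyl group.

The drawing says by itself which atoms have to change. Two bonds form, C2-C9 and N5-N8. C2-N1 drops to a single bond, and C9-N8 drops to a single bond. The product holds a five-membered ring. Its ring runs from C2 through N1, N5, N8 and C9 back to C2. C2 and C9 each end up as stereocentres in the drawn product. N8 keeps its methyl group.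

The drawing stops at connectivity. Heights and distances come from the calculation. For the energies, the level is B3LYP-D3(BJ)/def2-SVP in the gas phase and the energies are given in electronic energy, unless something else is named; a barrier is counted from the complex of the two partners. For the bonds, the bond orders are of Wiberg's kind, in the IAO basis.

How far apart do C2 and C9 stand, and N5 and N8, near the opening of the stretch in which these bonds change? 3% into the stretch of the path in which the bonds change, the electronic energy at B3LYP-D3(BJ)/def2-SVP in the gas phase stands at 6.9 kcal/mol above the complex of the two partners; C2-C9 is 2.56 Å long (bond order 0.08), N5-N8 is 2.60 Å long (0.05).

Where on that stretch does the transition state lie? The transition state comes at 40% of the stretch of the path in which the bonds change. And judged by the bonds themselves, how far have they come there? Judged by how far the bond changes have come at the transition state, 37% on average (under 40% early, over 60% late), the transition state is early; the per cent of the stretch says where it lies on the way, which is another measure.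

How high does it stand? The calculation gives a 17.5 kcal/mol barrier in electronic energy above the complex of the two partners at B3LYP-D3(BJ)/def2-SVP in the gas phase. Beside it stands an 18.9 kcal/mol barrier in electronic energy above the complex of the two partners at ωB97M-V/def2-TZVP//B3LYP-D3(BJ)/def2-SVP in the gas phase. The path runs in one stage.

Back to C2 and C9, and to N5 and N8: how do those two contacts stand close to the end of the stretch? 97% into the stretch of the path in which the bonds change, the electronic energy at B3LYP-D3(BJ)/def2-SVP in the gas phase stands at 14.2 kcal/mol below the complex of the two partners; C2-C9 is 1.56 Å long (bond order 0.96), N5-N8 is 1.50 Å long (0.98). At 97% of that stretch the path is not yet at its end: the energy there lies 8.4 kcal/mol above the minimum at the product end of the path. The step comes out with a -22.6 kcal/mol reaction energy in electronic energy between the minima at the two ends of the path at B3LYP-D3(BJ)/def2-SVP in the gas phase.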